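In the reactant `CC[C@H:5]([CH2:8]C1CC1)[N+:6](C)(C)[O-:1]`, C5 carries an ethyl group, one hydrogen and the positively charged N6, and N6 in turn holds two methyl groups and the negatively charged O1. Next to C5 stands C8, a methylene carbon that bears a cyclopropyl group, and one of its two hydrogens is H8. The step is drawn as `CC[C@H:5]([CH2:8]C1CC1)[N+:6](C)(C)[O-:1]>>CC/[CH:5]=[CH:8]/C1CC1.C[N:6](C)[OH:1]`. The step drawn here, read from left to right, is a Cope elimination. Comparing the two sides, the H8-O1 bond forms, while the H8-C8 bond and the C5-N6 bond break. C8-C5 rises to a double bond, drawn with the ethyl and cyclopropyl groups trans, and both formal charges are gone on the right. The saddle point and the minima on both sides were optimised at B3LYP-D3(BJ)/def2-SVP, and every other level named here is a single point on those geometries. How high is the barrier of this step, and by how much does that number shift from one level to another? What reaction energy does each level give? What follows is electronic energy at B3LYP-D3(BJ)/def2-SVP in the gas phase, with each barrier counted from the reactant at its lowest located minimum, wherever nothing else is named. The starting point is a 17.0 kcal/mol barrier in electronic energy above the reactant at its lowest located minimum at B3LYP-D3(BJ)/def2-SVP in the gas phase. For the whole step there is a reaction energy of 2.2 kcal/mol in electronic energy between the separate, relaxed molecules of the two sides at B3LYP-D3(BJ)/def2-SVP in the gas phase. Three of the other levels share one basis set, which differs from that of the geometries. The first of the three yields an 18.2 kcal/mol barrier in electronic energy above the reactant at its lowest located minimum at B3LYP/6-31G(d)//B3LYP-D3(BJ)/def2-SVP in the gas phase. Beside it stands a reaction energy of -5.3 kcal/mol in electronic energy between the separate, relaxed molecules of the two sides at B3LYP/6-31G(d)//B3LYP-D3(BJ)/def2-SVP in the gas phase. Set against B3LYP-D3(BJ)/def2-SVP, B3LYP/6-31G(d)//B3LYP-D3(BJ)/def2-SVP raises the barrier, counted from the reactant at its lowest located minimum, by 1.2 kcal/mol; both barriers are in electronic energy in the gas phase. The second of the three carries the dispersion term and delivers a 20.6 kcal/mol barrier in electronic energy above the reactant at its lowest located minimum at B3LYP-D3(BJ)/6-31G(d)//B3LYP-D3(BJ)/def2-SVP in the gas phase. Paired with it is a reaction energy of 5.2 kcal/mol in electronic energy between the separate, relaxed molecules of the two sides at B3LYP-D3(BJ)/6-31G(d)//B3LYP-D3(BJ)/def2-SVP in the gas phase. Set against B3LYP-D3(BJ)/def2-SVP, B3LYP-D3(BJ)/6-31G(d)//B3LYP-D3(BJ)/def2-SVP raises the barrier, counted from the reactant at its lowest located minimum, by 3.6 kcal/mol; both barriers are in electronic energy in the gas phase. The third of the three brings in another functional and gives a 27.4 kcal/mol barrier in electronic energy above the reactant at its lowest located minimum at M06-2X/6-31G(d)//B3LYP-D3(BJ)/def2-SVP in the gas phase. The step as a whole then comes out with a reaction energy of 7.5 kcal/mol in electronic energy between the separate, relaxed molecules of the two sides at M06-2X/6-31G(d)//B3LYP-D3(BJ)/def2-SVP in the gas phase. Set against B3LYP-D3(BJ)/def2-SVP, M06-2X/6-31G(d)//B3LYP-D3(BJ)/def2-SVP raises the barrier, counted from the reactant at its lowest located minimum, by 10.4 kcal/mol; both barriers are in electronic energy in the gas phase. One level remains, and it uses the basis set of the geometries with yet another functional. Its barrier entry is an 18.2 kcal/mol barrier in electronic energy above the reactant at its lowest located minimum at PBE0-D3(BJ)/def2-SVP//B3LYP-D3(BJ)/def2-SVP in the gas phase. Alongside stands a reaction energy of 5.6 kcal/mol in electronic energy between the separate, relaxed molecules of the two sides at PBE0-D3(BJ)/def2-SVP//B3LYP-D3(BJ)/def2-SVP in the gas phase. Set against B3LYP-D3(BJ)/def2-SVP, PBE0-D3(BJ)/def2-SVP//B3LYP-D3(BJ)/def2-SVP raises the barrier, counted from the reactant at its lowest located minimum, by 1.2 kcal/mol; both barriers are in electronic energy in the gas phase.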